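Let us read the bonds that change straight off the board: `C/[C:7](N)=[C:1](/C)[C:2](C)(C)[OH:4]>>C[C:7](N)([OH:4])[C:1](C)=[C:2](C)C`. As drawn, we have an allylic tertiary alcohol whose alkene also carries an amino group, and the hydroxyl group walks from one end of the three-carbon unit to the other. C7-O4 forms, C2-O4 breaks, and the reacting atoms close a ring of four atoms at the transition state.

In e, and in the order reactant end of the path, transition state, product end, the labelled atoms bear these IAO charges, at B3LYP-D3(BJ)/def2-SVP: C7 0.12, 0.27, 0.32; C1 -0.10, -0.07, -0.03; C2 0.24, 0.18, 0.02; O4 -0.54, -0.87, -0.55.

O4 is the oxygen of the hydroxyl group, bound to the dimethyl-bearing carbon on the left of the arrow and to the amino-bearing carbon on the right, and of the three places it is at the transition state that O4 is most negative: by 0.33 e against the reactant end of the path, by 0.32 e against the product end. C7 is that alkene carbon with the amino group and a methyl group on it, the one that receives the oxygen, and the largest shift toward positive charge among the labelled atoms on the way to the transition state is C7's: 0.15 e.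

Bond by bond, the Wiberg order (IAO basis, at B3LYP-D3(BJ)/def2-SVP) at the reactant end of the path, the transition state, the product end: C7-O4 0.00, 0.23, 0.92; C2-O4 0.94, 0.25, 0.01; C1-C7 1.73, 1.26, 0.95; C2-C1 0.97, 1.49, 1.83.

How do the two carbon-oxygen bonds at O4 stand against each other at the saddle point? In the calculation at the transition state C2-O4, which breaks, has gone through 74% of its change in bond order, the most among the bonds that form or break, and C7-O4, which forms, through 25%, the least. The synchronicity at the transition state is 0.50: it is counted only over the bonds that form or break (C7-O4 and C2-O4), not over those that only change their order, and 1 would mean that all of them have gone through the same share of their change in bond order.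

Reactant end of the path, transition state, product end: in that order, the sum of the Wiberg orders of the changing bonds that end at one atom: O4 (C7-O4 and C2-O4): 0.94, 0.48, 0.93, the transition state's the lowest of the three; C7 (C7-O4 and C1-C7): 1.73, 1.49, 1.87, the transition state's the lowest of the three. Lowest at the transition state, by 0.10 or more against both ends, in 95, neither lowest nor highest by that much in 5, highest in 0: that is how the sum of the orders of an atom's changing bonds stands in every 100 labelled atoms, in the steps computed for this set as this one was, that have two or more such bonds and are more negative at the transition state than at either end of the path; O4 is among the 95 with the lowest sum at the transition state.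

For this passage of the hydroxyl group across the allyl unit from C2 to C7, we find a barrier in electronic energy above the minimum at the reactant end of the path at ωB97M-V/def2-TZVP//B3LYP-D3(BJ)/def2-SVP in the gas phase that comes to 56.1 kcal/mol.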